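The bonds to be made and broken in `C[Se@@:8](=[O:4])[CH2:6][CH:3](C1CC1)C1CC1>>C[Se:8][OH:4].C1CC1[C:3](C1CC1)=[CH2:6]` are H3-O4, which forms, and H3-C3 and C6-Se8, which both break. C3-C6 rises to a double bond, and O4-Se8 drops to a single bond. As drawn, from left to right, this step is a selenoxide syn elimination.

Read the left side atom by atom. Se8 carries a methyl group and O4, and its third neighbour is the methylene carbon C6. C6 is joined to C3, and C3 holds H3 and two cyclopropyl rings of three carbons each. On the right side, O4 carries the former H3 and stays on Se8, which keeps its methyl group. C6 is now the methylene end of an alkene, and its other carbon, C3, still holds both rings.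

The saddle point and the minima on both sides were optimised at B3LYP-D3(BJ)/def2-SVP in the gas phase, and every other level here is a single point on those structures. Three questions stay open. How does a change of level shift the barrier? How high is the barrier at each level? What is the energy of the two separate products against the reactant? The setting, unless another is named: electronic energy, B3LYP-D3(BJ)/def2-SVP, the gas phase, with a barrier measured from the reactant at its lowest located minimum.

Take the shifts. Four other levels are used here: B3LYP/def2-SVP and B3LYP/6-31G(d), then M06-2X/def2-TZVP and ωB97X-D/def2-TZVP. The first single point keeps the basis set: going from B3LYP-D3(BJ)/def2-SVP to B3LYP/def2-SVP//B3LYP-D3(BJ)/def2-SVP, in electronic energy in the gas phase, raises the barrier, counted from the reactant at its lowest located minimum, by 1.2 kcal/mol. The second exchanges the basis set: going from B3LYP-D3(BJ)/def2-SVP to B3LYP/6-31G(d)//B3LYP-D3(BJ)/def2-SVP, in electronic energy in the gas phase, raises the barrier, counted from the reactant at its lowest located minimum, by 3.1 kcal/mol (this shift includes the effect of dropping the dispersion correction). At the third single point both parts of the name differ: going from B3LYP-D3(BJ)/def2-SVP to M06-2X/def2-TZVP//B3LYP-D3(BJ)/def2-SVP, in electronic energy in the gas phase, raises the barrier, counted from the reactant at its lowest located minimum, by 7.9 kcal/mol. The fourth again differs in both parts: going from B3LYP-D3(BJ)/def2-SVP to ωB97X-D/def2-TZVP//B3LYP-D3(BJ)/def2-SVP, in electronic energy in the gas phase, raises the barrier, counted from the reactant at its lowest located minimum, by 8.9 kcal/mol.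

How high is the barrier at each level? The geometry's own level comes first, and the calculation finds a barrier of 19.0 kcal/mol at B3LYP-D3(BJ)/def2-SVP in the gas phase, in electronic energy, above the reactant at its lowest located minimum. In the order of the shifts, the first single point shows a barrier of 20.2 kcal/mol at B3LYP/def2-SVP//B3LYP-D3(BJ)/def2-SVP in the gas phase, in electronic energy, above the reactant at its lowest located minimum. The second comes with a barrier of 22.1 kcal/mol at B3LYP/6-31G(d)//B3LYP-D3(BJ)/def2-SVP in the gas phase, in electronic energy, above the reactant at its lowest located minimum. The third delivers a barrier of 26.9 kcal/mol at M06-2X/def2-TZVP//B3LYP-D3(BJ)/def2-SVP in the gas phase, in electronic energy, above the reactant at its lowest located minimum. The fourth has a barrier of 27.9 kcal/mol at ωB97X-D/def2-TZVP//B3LYP-D3(BJ)/def2-SVP in the gas phase, in electronic energy, above the reactant at its lowest located minimum.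

What of the two sides as separate molecules, `C[Se@@](=O)CC(C1CC1)C1CC1` on the left and `C[Se]O` with `C=C(C1CC1)C1CC1` on the right? The geometry's own level yields a 2.6 kcal/mol reaction energy at B3LYP-D3(BJ)/def2-SVP in the gas phase, in electronic energy, between the separate, relaxed molecules of the two sides. The first single point shows a -5.2 kcal/mol reaction energy at B3LYP/def2-SVP//B3LYP-D3(BJ)/def2-SVP in the gas phase, in electronic energy, between the separate, relaxed molecules of the two sides. The second comes with a -3.5 kcal/mol reaction energy at B3LYP/6-31G(d)//B3LYP-D3(BJ)/def2-SVP in the gas phase, in electronic energy, between the separate, relaxed molecules of the two sides. The third delivers a 1.1 kcal/mol reaction energy at M06-2X/def2-TZVP//B3LYP-D3(BJ)/def2-SVP in the gas phase, in electronic energy, between the separate, relaxed molecules of the two sides. The fourth has a 3.6 kcal/mol reaction energy at ωB97X-D/def2-TZVP//B3LYP-D3(BJ)/def2-SVP in the gas phase, in electronic energy, between the separate, relaxed molecules of the two sides.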